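Let us start with what is drawn. The reactant is `CC(=O)C(C)CN`, with labels `C[C:5](=O)[CH:2](CN)[CH3:4]`. C5 is the carbonyl carbon; it carries a methyl group, the oxygen, and C2. C2 is the carbon next to the carbonyl, and it bears three things besides C5: the aminomethyl group, one hydrogen, and the methyl carbon C4. H4 is one of the hydrogens on C4. On the product side we have `CC=O` and `C=CCN`, so the molecule falls into two fragments.

The bookkeeping goes like this. C5-H4 forms. C4-H4 breaks. C2-C5 breaks. C2-C4 rises to a double bond. The reacting atoms H4, C4, C2 and C5 close a ring of four atoms at the transition state.

What would one expect from the drawing alone? The forecaster reasoned that a hydrogen shift through so small a ring is geometrically and orbitally unfavourable, so the barrier should be very high. It reasoned that C5 could accept the hydrogen only once its link to C2 had loosened, so C2-C5 should stretch before H4 arrives on C5. The forecaster pictured radical-like character building on C2 and on the acyl fragment in the meantime. With the hydrogen transfer finishing at the end, the transition state was expected to be late and product-like. And the forecaster concluded that the path through its one saddle point should look like two distinct stages.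

Now we walk the path. Two conventions go on the board: the level is B3LYP-D3(BJ)/def2-SVP in the gas phase and the energies are given in electronic energy, unless something else is named; a barrier is counted from the minimum at the reactant end of the path. Also, the bond orders are of Wiberg's kind, in the IAO basis.

The place to look is the top, where H4 sits between its two carbons and the carbon-carbon link to the carbonyl is stretching. There, 48% into the stretch of the path in which the bonds change, the electronic energy at B3LYP-D3(BJ)/def2-SVP in the gas phase stands at 83.2 kcal/mol above the minimum at the reactant end of the path; C5-H4 is 1.27 Å long (bond order 0.56), C4-H4 is 1.54 Å long (0.28), C2-C5 is 1.86 Å long (0.54). Written as a height, the calculation gives an 83.2 kcal/mol barrier in electronic energy above the minimum at the reactant end of the path at B3LYP-D3(BJ)/def2-SVP in the gas phase. Beside it, on the same geometry, stands an 84.9 kcal/mol barrier in electronic energy above the minimum at the reactant end of the path at ωB97M-V/def2-TZVP//B3LYP-D3(BJ)/def2-SVP in the gas phase. On the height, then: the blind forecast of 74.0 kcal/mol for the barrier in electronic energy above the minimum at the reactant end of the path at B3LYP-D3(BJ)/def2-SVP in the gas phase came out 9.2 kcal/mol too low.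

Where along the bond changes does this saddle point sit? The transition state lies at 48% of the stretch of the path in which the bonds change. The blind forecast that the transition state would be late does not hold: judged by how far the bond changes have come, the transition state is central.

Next, the three bonds one by one, each at its own midpoint. C4-H4 reaches half of its change at 40% of the stretch of the path in which the bonds change, and C5-H4 reaches half of its change at 43% of that stretch. For the carbon-carbon bond, C2-C5 reaches half of its change at 52% of that stretch. At the top itself, C5-H4 is further along than C2-C5 at the transition state, and at the transition state, C2-C5 is less advanced than C4-H4. Turning to the sequence: the blind forecast that C2-C5 would change before C5-H4 along the path has the numbers leaning against it: they put C5-H4 ahead, though not by enough on every measure for a firm call.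

As to how the path is built, the forecast that the path would run in two stages does not hold: the path has a single stage.

What remains is the product end, where we look at how the former H4 sits on C5 and how the two fragments stand apart: 97% into the stretch of the path in which the bonds change, the electronic energy at B3LYP-D3(BJ)/def2-SVP in the gas phase stands at 51.5 kcal/mol above the minimum at the reactant end of the path; C5-H4 is 1.12 Å long (bond order 0.87), C4-H4 is 2.08 Å long (0.01), C2-C5 is 2.29 Å long (0.12).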